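`[Pd:1]<-1(<-[CH:3](C#N)=[CH2:6]1)(<-[C:2]1N(c2c(C)cccc2C)C=CN1c1c(cccc1C)C)([c:5]1c(c(cc(c1)Br)Cl)N(c1nc(C)cc(n1)N(CC)CC)CC)[Br:4]`

The organic partner is an aryl ring bound to Pd1 through C5. The ring bears a bromo group, a chloro group and, on the carbon next to C5, a nitrogen carrying an ethyl group and a pyrimidine, which itself has a methyl group and a diethylamino group. Acrylonitrile sits on the same metal, held side-on through C3 and C6, with its nitrile on C3 and C6 as the terminal methylene carbon. The step is this one: `[Pd:1]<-1(<-[CH:3](C#N)=[CH2:6]1)(<-[C:2]1N(c2c(C)cccc2C)C=CN1c1c(cccc1C)C)([c:5]1c(c(cc(c1)Br)Cl)N(c1nc(C)cc(n1)N(CC)CC)CC)[Br:4]>>[Pd:1]1(<-[C:2]2N(c3c(C)cccc3C)C=CN2c2c(cccc2C)C)([Br:4])<-[c:5]2(cc(Br)cc(c2N(CC)c2nc(cc(C)n2)N(CC)CC)Cl)[CH2:6][C@@H:3]1C#N`. The step is the shift of an aryl carbon from palladium to a bound alkene. In the starting complex Pd1 carries a dixylyl imidazolylidene carbene and bromide. The origin of both geometries and energies is a neural network potential, OrbMol v2. Which bonds does the drawing change? As drawn, C5-C6 forms, Pd1-C6 breaks, Pd1-C5 loosens, Pd1-C3 goes from dative to single and C3-C6 drops from double to single. The end form holds a ring of Pd1, C3, C6 and C5, with the nitrile still on C3 and that carbon drawn as a defined stereocentre.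

How are the ligands arranged around Pd1? At the start C5 stands across Pd1 from Br4, at the end C3 from C2; rearranged forms were not examined. How does the alkene lie before the aryl carbon moves? At the start the alkene already lies near the plane of the other ligands, and the cost of turning it from an upright form is not counted. What becomes of the aryl carbon on the metal? C5 stays on Pd1 at the end in a looser hold, drawn as an arrow.

How far has the new bond come at the transition state? C5-C6 is 2.65 Å at the start, 1.96 Å at the saddle and 1.52 Å at the end. Does the metal loosen its hold on the aryl carbon early? Pd1-C5 is 2.02 Å at the start and 2.11 Å in the transition state. When does the terminal alkene carbon let go of the metal? Pd1-C6 is 2.34 Å at the start, 2.29 Å in the transition structure and 2.74 Å at the end. What happens to the alkene carbons themselves? At the start C3-C6 is 1.36 Å, at the saddle point 1.43 Å, at the end 1.53 Å. At the transition state Pd1-C3 is 2.10 Å, at the end 2.05 Å. How do the carbene and the bromide respond? At the start Pd1-C2 is 2.04 Å, at the transition state 2.08 Å, at the end 2.11 Å. At the saddle point Pd1-Br4 stands at 2.47 Å; it is 2.52 Å at the start and 2.43 Å at the end.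

OrbMol v2 approximates ωB97M-V/def2-TZVPD, and a small network taught at that level on like steps corrected the electronic energies. The energies complete the walk. The measure is gas-phase electronic energy, from the first minimum. The step passes through a saddle point 9.2 kcal/mol above the start. A single initial conformer lies behind the barrier. The step ends 9.0 kcal/mol below its start, leaving an activation barrier of 18.2 kcal/mol for the way back.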